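`CC(=O)O/[CH:6]=[CH:2]/[CH:8]=[CH2:4].C1CC1[CH:7]=[S:1]`

The ring of atoms in which the bonds change holds six atoms at the saddle point, C6, C2, C8, C4, S1 and C7, labelled in the reaction `CC(=O)O/[CH:6]=[CH:2]/[CH:8]=[CH2:4].C1CC1[CH:7]=[S:1]>>CC(=O)O[C@H:6]1[CH:2]=[CH:8][CH2:4][S:1][C@@H:7]1C1CC1`. The step drawn here, read from left to right, is a hetero-Diels-Alder reaction of a diene with a thiocarbonyl compound. In the diene, C6 carries the ester oxygen and C4 is the methylene end; in the thiocarbonyl partner, C7 carries the cyclopropyl group and is double-bonded to S1. Reading the two sides, C6-C7 forms and C4-S1 forms, so a ring closes. C7-S1 drops to a single bond, C6-C2 and C8-C4 each drop to a single bond, and C2-C8 rises to a double bond. The saddle point is the exo one, with cyclopropyl as the reference group.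

The saddle point and the minima on both sides were optimised at B3LYP-D3(BJ)/def2-SVP, and each other level discussed here is a single point on those structures. How high does the barrier come out at each level, and how far does each value lie from the one at the level of the geometry?

Unless something else is named, barriers are counted from the separated molecules and given in electronic energy, in the gas phase, at B3LYP-D3(BJ)/def2-SVP. For this saddle point, the calculation arrives at a barrier of 5.9 kcal/mol at B3LYP-D3(BJ)/def2-SVP in the gas phase, in electronic energy, above the separated molecules. The first single point gives a barrier of 8.5 kcal/mol at M06-2X/6-31G(d)//B3LYP-D3(BJ)/def2-SVP in the gas phase, in electronic energy, above the separated molecules. The second single point comes to a barrier of 13.6 kcal/mol at ωB97X-D/def2-TZVP//B3LYP-D3(BJ)/def2-SVP in the gas phase, in electronic energy, above the separated molecules.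

Now the two ends of the step. Between them, the calculation yields a reaction energy of -36.9 kcal/mol at B3LYP-D3(BJ)/def2-SVP in the gas phase, in electronic energy, between the separate, relaxed molecules of the two sides. The first single point gives a reaction energy of -42.2 kcal/mol at M06-2X/6-31G(d)//B3LYP-D3(BJ)/def2-SVP in the gas phase, in electronic energy, between the separate, relaxed molecules of the two sides. The second single point comes to a reaction energy of -38.9 kcal/mol at ωB97X-D/def2-TZVP//B3LYP-D3(BJ)/def2-SVP in the gas phase, in electronic energy, between the separate, relaxed molecules of the two sides.

The barriers can now be read as shifts against the level of the geometry. In electronic energy in the gas phase, the change from B3LYP-D3(BJ)/def2-SVP to M06-2X/6-31G(d)//B3LYP-D3(BJ)/def2-SVP raises the barrier, counted from the separated molecules, by 2.6 kcal/mol. For the second single point, in electronic energy in the gas phase, the change from B3LYP-D3(BJ)/def2-SVP to ωB97X-D/def2-TZVP//B3LYP-D3(BJ)/def2-SVP raises the barrier, counted from the separated molecules, by 7.7 kcal/mol.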